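The question is which bonds change, and between which labelled atoms, in the step `CC(=O)[N-:1][N+:4](C)=[CH2:6].CO/[CH:7]=[CH:3]/C>>CO[C@@H:7]1[CH2:6][N:4](C)[N:1](C(C)=O)[C@H:3]1C`. As drawn, from left to right, this step is a 1,3-dipolar cycloaddition of an azomethine imine to an alkene. The azomethine imine `CC(=O)[N-:1][N+:4](C)=[CH2:6]` carries an acetyl group on N1, which holds the formal negative charge. N1 is bonded to N4, which holds the formal positive charge, bears a methyl group and is double-bonded to C6, a methylene end. The alkene `CO/[CH:7]=[CH:3]/C` has a methoxy group on C7 and a methyl group on C3, and these two groups stand trans across the C7-C3 double bond as drawn; each of these two carbons also bears one hydrogen. Two bonds form: C6-C7 joins the methylene end to the methoxy-bearing carbon, and N1-C3 joins the acetyl-bearing nitrogen to the methyl-bearing carbon. C6-N4 drops to a single bond, and C7-C3 drops to a single bond. The product `CO[C@@H:7]1[CH2:6][N:4](C)[N:1](C(C)=O)[C@H:3]1C` is an uncharged five-membered ring, and C7 and C3 are new stereocentres in it. In this class two molecules meet at the saddle point; its barriers here are measured from the separated molecules, at B3LYP-D3(BJ)/def2-SVP, gas phase, on that level's own geometries and harmonic frequencies. No vibration is ever at rest; what all of them keep at absolute zero is the zero-point energy, and its change enters the barrier. This step's barrier: 9.7 kcal/mol in electronic energy, 10.4 kcal/mol with zero-point energy; the correction is +0.7 kcal/mol. In the 101 steps counted for this class the median correction is +1.5 kcal/mol, four in five from +1.2 kcal/mol to +1.7 kcal/mol; this step's correction lies under that range. For a further step of the class: its electronic barrier plus 1.5 kcal/mol, margin 0.3 kcal/mol: enough in at least four of five counted steps. Here: 11.2 kcal/mol by the sum, 10.4 kcal/mol by the calculation: 0.8 kcal/mol apart, outside the margin.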